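The forecaster began with the drawing and thought first about what it asks of each molecule. The step as drawn is `[CH3:9][OH:6].Fc1cc(F)cc([N:7]=[CH2:1])c1>>[CH2:9]=[O:6].Fc1cc(F)cc([NH:7][CH3:1])c1`. The step drawn here, read from left to right, is an uncatalysed transfer of two hydrogens from an alcohol to an imine. Partner A is `[CH3:9][OH:6]`, which bears C9, H6, O6 and H9, and partner B is `[CH2:1]=[N:7]c1cc(F)cc(F)c1`, which bears C1 and N7.

Read off the structures, H6 leaves O6 for N7 and H9 leaves C9 for C1. Thus H9-C1 and H6-N7 form, while H9-C9 and O6-H6 break; C9-O6 rises to a double bond and C1-N7 drops to a single bond. Both moving hydrogens start on partner A, and partner B receives them. The ring on N7 carries two fluorine atoms, both meta to N7.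

The forecaster reasoned that these fluorines would withdraw electron density from the ring and from N7. It expected C1 to become a better hydride acceptor and N7 a poorer proton acceptor. It judged that the two effects would largely cancel. It concluded that the barrier should resemble that of an uncatalysed double hydrogen transfer between a simple alcohol and a simple imine. It argued that the cost should come from the strength of the carbon-hydrogen bond of partner A and from the gap that the hydride would have to cross. It judged that the bonds gained and lost should nearly balance, and it inferred a central transition state. The forecaster argued that the proton should move ahead of the hydride. It expected O6-H6 to be moderately stretched at the saddle point and H9-C1 to be still long.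

The calculation can now speak to each of these points. Unless something else is named, an energy here is an electronic energy at B3LYP-D3(BJ)/def2-SVP in the gas phase, and a barrier is counted from the separated molecules. How high is the saddle point, and what is it built from? In the computed energies, the 54.9 kcal/mol of electronic energy to distort partner A, the 7.6 kcal/mol of electronic energy to distort partner B and the electronic interaction energy of -45.5 kcal/mol between them add up to the barrier of 17.0 kcal/mol in electronic energy above the separated molecules at B3LYP-D3(BJ)/def2-SVP in the gas phase. The blind forecast of 33.0 kcal/mol for the barrier in electronic energy above the separated molecules at B3LYP-D3(BJ)/def2-SVP in the gas phase lies 16.0 kcal/mol over the calculated value.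

The saddle point itself carries a single imaginary frequency of 1254i cm-1, and the path runs in one stage. Its geometry comes next, beginning at the carbon that receives H9. The optimised path has H9-C1 measuring 1.11 Å at the product end of the path and H9-C1 measuring 1.51 Å at the transition state. The forecast of 1.38 Å for H9-C1 is 0.13 Å shorter than the calculated value.

Turning to the oxygen of partner A, the computed structures give O6-H6 measuring 0.98 Å at the reactant end of the path and O6-H6 measuring 1.31 Å at the transition state. The forecast of 1.12 Å for O6-H6 is 0.19 Å shorter than the calculated value. The two remaining bonds to the moving hydrogens appear with H6-N7 measuring 1.17 Å and H9-C9 measuring 1.28 Å.

Lengths alone leave open how far each bond has travelled, and electron flow between the partners is a separate matter. By bond order is meant the Wiberg bond order in the IAO basis, by charge the IAO charge. Between the frontier orbitals of the pair, the gap from the HOMO of partner A to the LUMO of partner B, 5.6 eV, is smaller than the gap from the HOMO of partner B to the LUMO of partner A, 8.2 eV. At the saddle point, partner A has given up 0.03 e of charge at the transition state, and partner B has taken up 0.03 e of charge at the transition state.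

How far have the four bonds come? The bond order of H9-C1 at the transition state, 0.35, is smaller than that of H6-N7, 0.56, and the bond order of O6-H6 at the transition state, 0.33, is smaller than that of H9-C9, 0.58. On the scale of each bond's own change, H9-C1 stands at 37% of its change in bond order at the transition state, and H9-C9 stands at 39% of its change in bond order. For the two bonds of H6, O6-H6 stands at 61% of its change in bond order, and H6-N7 stands at 61% of its change in bond order. On average the four forming and breaking bonds stand at 49% of their change in bond order. The blind forecast that the transition state would be central holds: the saddle point is central. With the geometries unchanged, a better level, ωB97M-V/def2-TZVP, gives this step a barrier of 28.8 kcal/mol.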